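The reactant `Cc1ccc(/[N:9]=[CH:8]/[O:4][c:5]2ccccc2)cc1` carries a tolyl ring on N9 and a phenyl ring whose carbon C5 is bonded to O4, while C8 bears one hydrogen and links O4 to N9 through a double bond to N9. In the product `Cc1ccc([N:9]([CH:8]=[O:4])[c:5]2ccccc2)cc1`, N9 bears both rings and also C8, a formyl carbon double-bonded to O4. Between the two structures, C5-N9 forms and C5-O4 breaks, while O4-C8 rises to a double bond and C8-N9 drops to a single bond.

The step drawn here, read from left to right, is a Chapman rearrangement.

The forecaster reasoned that N9 would attack C5 through a four-membered ring of N9, C8, O4 and C5. The forecaster argued that three things would make this costly: the four-membered geometry, a phenyl ring with no group to stabilize the charge pushed into it, and a weakened nucleophile at N9. The forecaster expected the growing carbonyl double bond to lower the cost of the step. The forecaster expected the step to run downhill because an amide would form, with a carbonyl double bond replacing the imine double bond.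

To put numbers on this, what follows is electronic energy at ωB97M-V/def2-TZVP on geometries from B3LYP-D3(BJ)/def2-SVP in the gas phase wherever nothing else is named, with each barrier counted from the reactant at its lowest located minimum. The calculation places the saddle point at a barrier of 44.9 kcal/mol in electronic energy above the reactant at its lowest located minimum at ωB97M-V/def2-TZVP//B3LYP-D3(BJ)/def2-SVP in the gas phase. On the height of the climb, the blind forecast of 38.0 kcal/mol for the barrier in electronic energy above the reactant at its lowest located minimum at ωB97M-V/def2-TZVP//B3LYP-D3(BJ)/def2-SVP in the gas phase came out 6.9 kcal/mol too low.

The first correction brings in vibration, with a barrier of 43.1 kcal/mol in electronic energy with zero-point energy above the reactant at its lowest located minimum at ωB97M-V/def2-TZVP//B3LYP-D3(BJ)/def2-SVP in the gas phase. Thermal terms then give a barrier of 43.0 kcal/mol in enthalpy above the reactant at its lowest located minimum at ωB97M-V/def2-TZVP//B3LYP-D3(BJ)/def2-SVP in the gas phase. Next comes a barrier of 43.4 kcal/mol in free energy (harmonic, 1 atm) above the reactant at its lowest located minimum at ωB97M-V/def2-TZVP//B3LYP-D3(BJ)/def2-SVP in the gas phase. A separate treatment of the soft vibrations gives a barrier of 43.3 kcal/mol in free energy (low modes after Grimme, 1 atm) above the reactant at its lowest located minimum at ωB97M-V/def2-TZVP//B3LYP-D3(BJ)/def2-SVP in the gas phase.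

The standard state names the pressure or concentration at which each species of a free energy is taken to stand; for a dissolved species it is unit molar concentration, and for a gas it is a fixed pressure. With that reference the harmonic treatment gives a barrier of 43.4 kcal/mol in free energy (harmonic, 1 M) above the reactant at its lowest located minimum at ωB97M-V/def2-TZVP//B3LYP-D3(BJ)/def2-SVP in the gas phase, and the treatment of the soft vibrations gives a barrier of 43.3 kcal/mol in free energy (low modes after Grimme, 1 M) above the reactant at its lowest located minimum at ωB97M-V/def2-TZVP//B3LYP-D3(BJ)/def2-SVP in the gas phase.

All these barriers start from the reactant at its lowest located minimum, whereas the path itself starts from a minimum of its own at the reactant end. That second start gives a barrier of 45.0 kcal/mol in electronic energy above the minimum at the reactant end of the path at ωB97M-V/def2-TZVP//B3LYP-D3(BJ)/def2-SVP in the gas phase.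

The path ends at the product with a reaction energy of -18.0 kcal/mol in electronic energy between the minima at the two ends of the path at ωB97M-V/def2-TZVP//B3LYP-D3(BJ)/def2-SVP in the gas phase. Beside it stands a reaction energy of -18.0 kcal/mol in electronic energy between the minima at the two ends of the path at B3LYP-D3(BJ)/def2-SVP in the gas phase. The third figure for this end of the step is a reaction energy of -18.1 kcal/mol in electronic energy between the separate, relaxed molecules of the two sides at ωB97M-V/def2-TZVP//B3LYP-D3(BJ)/def2-SVP in the gas phase. The blind forecast of -19.0 kcal/mol for the reaction energy in electronic energy between the separate, relaxed molecules of the two sides at ωB97M-V/def2-TZVP//B3LYP-D3(BJ)/def2-SVP in the gas phase came out 0.9 kcal/mol too low, which counts as a hit.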